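In `O=[C:9]=[CH:2]Br.C[C:5]1=[CH:4]C1>>C[C@:5]12C[C@H:4]1[C@@H:2](Br)[C:9]2=O`, which bonds change, and how does the barrier of this step look in two kinds of calculation?

Two bonds have to be made, C2-C4 and C9-C5, and none is broken outright: C2-C9 drops to a single bond, and C5-C4 drops to a single bond. As drawn, from left to right, this step is a [2+2] cycloaddition of a ketene with an alkene to a cyclobutanone.

Now take the two molecules in turn. The ketene is `O=[C:9]=[CH:2]Br`. Its chain runs from oxygen through C9 to C2: C9 carries a double bond to oxygen and a double bond to C2, and bears nothing else. C2 bears one bromine and one hydrogen. The alkene is `C[C:5]1=[CH:4]C1`, a methylcyclopropene. Its three-membered ring holds C5, C4 and one unlabelled methylene carbon, with the double bond between C5 and C4. C5 bears a methyl group, and C4 bears one hydrogen.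

Read the pairing of the atoms with care. C2, the carbon with the bromine, is joined to C4, the carbon with the hydrogen. C9, the carbonyl carbon of the new ketone, is joined to C5, the carbon with the methyl group.

The product is `C[C@:5]12C[C@H:4]1[C@@H:2](Br)[C:9]2=O`. Its new four-membered ring consists of C9, C2, C4 and C5, and this cyclobutanone shares the C5-C4 bond with the three-membered ring, which stays in place. As drawn, C5, C4 and C2 are stereocentres, each with a defined configuration.

The geometries come from B3LYP-D3(BJ)/def2-SVP; the barriers, electronic energies in the gas phase, count from the separated molecules. At B3LYP-D3(BJ)/def2-SVP this step's barrier is 8.5 kcal/mol, at ωB97M-V/def2-TZVP 14.0 kcal/mol: a move by +5.5 kcal/mol. Over 87 steps of the class, computed alike, that change has a median of +5.5 kcal/mol; its middle eight tenths run from +4.8 kcal/mol to +6.7 kcal/mol: this step lies inside that span. A next step of this class computed alike: its barrier at B3LYP-D3(BJ)/def2-SVP plus the class's median, give or take 1.2 kcal/mol, is what to expect at ωB97M-V/def2-TZVP: it held in eight of ten or more of these steps. For this step too the sum came within the allowance: 14.0 kcal/mol, 0.0 kcal/mol from its barrier at ωB97M-V/def2-TZVP; with nothing added the two barriers lie 5.5 kcal/mol apart; this step is itself among the 87 steps counted.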